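Student: When someone quotes the barrier of this step, which number is meant, and counted from where?

Tutor: Start with the bonds in `CCC/[N:7]=[CH:2]/[C:1](C)=[C:5](C)[CH3:4]>>CCC[NH:7]/[CH:2]=[C:1](/C)[C:5](C)=[CH2:4]`: H4-C4 has to break and H4-N7 has to form. H4 leaves C4, a methyl carbon on C5, and ends up on N7, the atom that carries the propyl group. Now walk along the chain from C4 through C5, C1 and C2 to N7. C2-N7 drops to a single bond. C1-C2 rises to a double bond. C5-C1 drops to a single bond. C4-C5 rises to a double bond, and C4 becomes a methylene end.

The step drawn here, read from left to right, is a [1,5] sigmatropic shift of hydrogen from a methyl group, cis to the imine carbon and facing the lone pair of nitrogen, to the nitrogen of a 1-azadiene, giving a dienamine.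

Your question now splits into three smaller ones. How high does the saddle point of this step stand? From which starting point is that height counted? And what becomes of it when the same structures are handed to another method?

Any answer needs a convention, and here it is: unless the sentence names something else, read every energy as electronic energy at ωB97M-V/def2-TZVP on geometries from B3LYP-D3(BJ)/def2-SVP in the gas phase and every barrier as measured from the reactant at its lowest located minimum. On that footing, this step has a barrier of 31.4 kcal/mol above the reactant at its lowest located minimum, in electronic energy at ωB97M-V/def2-TZVP//B3LYP-D3(BJ)/def2-SVP in the gas phase.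

The path also has a starting point of its own, the minimum at its reactant end. The same saddle point carries a barrier of 28.4 kcal/mol above the minimum at the reactant end of the path, in electronic energy at ωB97M-V/def2-TZVP//B3LYP-D3(BJ)/def2-SVP in the gas phase. Each figure belongs to its own starting point, and each is a correct answer once that starting point is named.

Next, hold the structures still and change the method. What does each one give? Keeping the structures of the saddle point and of the minima on both sides as B3LYP-D3(BJ)/def2-SVP gave them, the barrier in electronic energy above the reactant at its lowest located minimum in the gas phase is 27.0 kcal/mol at B3LYP-D3(BJ)/def2-SVP, 30.5 kcal/mol at B3LYP-D3(BJ)/6-31G(d), 25.4 kcal/mol at PBE0-D3(BJ)/def2-SVP, 30.4 kcal/mol at ωB97X-D/def2-TZVP and 31.4 kcal/mol at ωB97M-V/def2-TZVP.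

These can also be read against the method that produced the geometries. For the same functional on a different basis set, with B3LYP-D3(BJ)/def2-SVP as the reference, B3LYP-D3(BJ)/6-31G(d)//B3LYP-D3(BJ)/def2-SVP gives a barrier, counted from the reactant at its lowest located minimum, that is 3.5 kcal/mol higher, in electronic energy in the gas phase. Change the functional on the same basis set, and with B3LYP-D3(BJ)/def2-SVP as the reference, PBE0-D3(BJ)/def2-SVP//B3LYP-D3(BJ)/def2-SVP gives a barrier, counted from the reactant at its lowest located minimum, that is 1.6 kcal/mol lower, in electronic energy in the gas phase. Change functional and basis set at once, and with B3LYP-D3(BJ)/def2-SVP as the reference, ωB97X-D/def2-TZVP//B3LYP-D3(BJ)/def2-SVP gives a barrier, counted from the reactant at its lowest located minimum, that is 3.4 kcal/mol higher, in electronic energy in the gas phase.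

That leaves the place where the step leads, the dienamine end of the path. The step has a reaction energy that comes to 1.5 kcal/mol between the minima at the two ends of the path, in electronic energy at ωB97M-V/def2-TZVP//B3LYP-D3(BJ)/def2-SVP in the gas phase. It also has a reaction energy that comes to 1.4 kcal/mol between the minima at the two ends of the path, in electronic energy at B3LYP-D3(BJ)/def2-SVP in the gas phase.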